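Bonds that change in `O=[C:1]1[CH2:6][CH:4]=[C:8](c2ccc(F)cc2)[CH2:5][O:3]1>>O=[C:1]=[O:3].Fc1ccc([C:8]([CH:4]=[CH2:6])=[CH2:5])cc1`: C6-C1 and C5-O3 break, C6-C4, C8-C5 and O3-C1 each rise to a double bond, and C4-C8 drops to a single bond. Each pair of atoms on that list is already bonded in the reactant, so no new connection appears.

Walk round the reactant `O=[C:1]1[CH2:6][CH:4]=[C:8](c2ccc(F)cc2)[CH2:5][O:3]1`. C1 is the carbonyl carbon, joined to the methylene C6 and to the ring oxygen O3. C6 is joined to C4, which carries one hydrogen and a double bond to C8. C8 holds the para-fluorophenyl group and is joined to the methylene C5, and C5 is joined to O3. That makes a six-membered unsaturated lactone, and every one of its six ring bonds changes.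

What leaves? C1 takes O3 and its carbonyl oxygen with it, and bound to these two oxygens alone it is carbon dioxide, `O=C=O`. What stays is a chain of four carbons, C6, C4, C8 and C5, with a double bond at each end: the diene `[CH2:6]=[CH:4][C:8](=[CH2:5])c1ccc(F)cc1`, whose C8 still holds the para-fluorophenyl group. C6 and C5 become the methylene ends of the diene, each with its two hydrogens, and C4 keeps its one hydrogen, so no hydrogen moves. The fluorophenyl ring stays out of the bond changes as drawn. One cyclic molecule becomes two molecules.

So what does it cost to reach the saddle point on the way from the lactone to these two products?

Energies are electronic, at B3LYP-D3(BJ)/def2-SVP; the barrier is counted from the minimum at the reactant end of the path; each number in a solvent rests on single points at the gas-phase geometries and is set against the gas phase; 0.5 kcal/mol or less counts as about the same. The calculation finds a barrier of 41.0 kcal/mol in the gas phase for this step. The saddle point joins the lactone at one end of the path to carbon dioxide and the diene at the other. Acetonitrile lowers the barrier by 1.9 kcal/mol in the conductor-like model and lowers it by 1.3 kcal/mol in SMD. Toluene lowers the barrier by 0.9 kcal/mol in the conductor-like model and lowers it by 0.4 kcal/mol in SMD: the second counts as about the same as in the gas phase. In the conductor-like model the barrier comes out 1.0 kcal/mol lower in acetonitrile than in toluene. By charge is meant the IAO charge. The labelled atoms are the ring atoms of the lactone as drawn, C1, C6, C4, C8, C5 and O3; at them C6-C1 and C5-O3 break, C6-C4, C8-C5 and O3-C1 rise to double bonds, and C4-C8 drops to a single bond. The labelled atoms bear about as much charge, whatever its sign, at the transition state as at the reactant end of the path. Take 100 steps computed alike whose labelled atoms bear about as much charge, signs aside, at the transition state: acetonitrile in the conductor-like model lowers the barrier in 51 of them, leaves it about the same in 33 and raises it in 16; this step is among the 51 with the lower barrier; in SMD acetonitrile lowers this step's barrier.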